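The forecaster could see the structures, the bonds that change, the level and the medium; it could see no number of the calculation. The step as drawn is `Cl[C:4]#[CH:3].C[B:2](C)[Cl:5]>>C[B:2](C)/[C:4](Cl)=[CH:3]\[Cl:5]`.

As drawn, from left to right, this step is a haloboration of an alkyne, boron and the halogen adding to one side over four centres.

Partner A is `[CH:3]#[C:4]Cl`, which bears C3 and C4, and partner B is `C[B:2](C)[Cl:5]`, which bears B2 and Cl5. In partner A, C4 carries a chlorine atom and C3 carries a hydrogen atom. In partner B, B2 carries two methyl groups and Cl5. C4-B2 and C3-Cl5 form, and B2-Cl5 breaks.

How high should the barrier be? The forecaster reasoned that partner B would be the electrophile. It reasoned that the two methyl groups would weaken the Lewis acidity at boron and raise the barrier. The forecaster thought that the chlorine on C4 would make partner A a poorer nucleophile and raise the barrier again. Positive charge should develop on C3 with boron bonding to C4. The forecaster judged that C3 would receive no lone-pair help from that chlorine. The forecaster concluded that the barrier would be raised on all these counts.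

What should the transition state look like? The forecaster expected the boron-carbon bond to form ahead of the chlorine transfer. C4-B2 should be quite short at the saddle point, and C3-Cl5 should still be long. The forecaster concluded that the two forming bonds would together place the transition state at the centre of the path.

How long is the bond from C4 to B2 at the saddle point? The calculation sets the scale with C4-B2 measuring 1.58 Å at the product end of the path. The optimised saddle point has C4-B2 measuring 1.77 Å at the transition state. The forecast of 1.72 Å for C4-B2 was 0.05 Å too short, which counts as a hit.

What of the bond that carries the chlorine to C3? The product end of the computed path has C3-Cl5 measuring 1.75 Å at the product end of the path, and the saddle point has C3-Cl5 measuring 2.46 Å at the transition state. The forecast of 2.35 Å for C3-Cl5 was 0.11 Å too short, which counts as a hit.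

Which lengths does the bond that breaks pass through? The computed path shows B2-Cl5 measuring 1.79 Å at the reactant end of the path and then B2-Cl5 measuring 1.99 Å at the transition state.

By bond order is meant the Wiberg bond order in the IAO basis, by charge the IAO charge, at B3LYP-D3(BJ)/def2-SVP. With that settled, how far have the bonds come at the saddle point? The structure there carries C4-B2 with a bond order of 0.55 at the transition state and C3-Cl5 with a bond order of 0.23. C4-B2 has made 56% of its change in bond order, and C3-Cl5 has made 22% of its change in bond order. B2-Cl5 has made 37% of its change in bond order. On average the three forming and breaking bonds stand at 39% of their change in bond order. The blind forecast that the transition state would be central does not hold: this is an early transition state.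

What remains is the energy of the step. The level is ωB97M-V/def2-TZVP//B3LYP-D3(BJ)/def2-SVP in the gas phase and the energies are given in free energy (low modes after Grimme, 1 M), unless something else is named; a barrier is counted from the separated molecules. The step as a whole comes with a reaction energy of -7.4 kcal/mol in free energy (low modes after Grimme, 1 M) between the separate, relaxed molecules of the two sides at ωB97M-V/def2-TZVP//B3LYP-D3(BJ)/def2-SVP in the gas phase. The path has a single stage. The climb to the transition state comes out as a 32.0 kcal/mol barrier in free energy (low modes after Grimme, 1 M) above the separated molecules at ωB97M-V/def2-TZVP//B3LYP-D3(BJ)/def2-SVP in the gas phase. The blind forecast of 28.0 kcal/mol for the barrier in free energy (low modes after Grimme, 1 M) above the separated molecules at ωB97M-V/def2-TZVP//B3LYP-D3(BJ)/def2-SVP in the gas phase was 4.0 kcal/mol too low.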